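`C=C[C:6]#[N+:8][O-:2].O=C1CC[CH:7]=[C:5]1Br`

Two bonds have to be made, C6-C7 and O2-C5, and none is broken outright. In the drawn structures C6-N8 drops to a double bond and C7-C5 drops to a single bond. The whole step is `C=C[C:6]#[N+:8][O-:2].O=C1CC[CH:7]=[C:5]1Br>>C=C[C:6]1=[N:8][O:2][C@:5]2(Br)C(=O)CC[C@H:7]12`.

Who brings which atoms? In the naming used from here on, partner A is `C=C[C:6]#[N+:8][O-:2]`, which bears O2, C6 and N8, and partner B is `O=C1CC[CH:7]=[C:5]1Br`, which bears C5 and C7. O2 carries the formal negative charge and N8 the positive one, and a vinyl group hangs on C6. On the other side, C5 carries the bromine and is bonded to the carbonyl carbon of a five-membered ring, while C7 carries a hydrogen and a ring methylene group.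

What shape does the saddle point take? O2, N8, C6, C7 and C5 close up into a ring of five atoms. The two ends of that ring differ in their substituents. How close has each end come?

The optimised structure has C6-C7 at 2.11 Å and O2-C5 at 2.46 Å at the transition state. For scale, the finished ring shows C6-C7 measuring 1.51 Å at the product end of the path and O2-C5 measuring 1.42 Å.

Do the bond orders tell the same tale as the distances? Here bond orders are Wiberg bond orders in the IAO basis, at B3LYP-D3(BJ)/def2-SVP. On that count, the bond order of C6-C7 at the transition state, 0.35, is larger than that of O2-C5, 0.16. As a single figure for the evenness of all the changes, the analysis yields a synchronicity of 0.64 at the transition state.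

Is there a resting point between the two closures? In the calculation along the path the bonds change in one stage, and along the path O2-C5 lags behind C6-C7.

Where between the two sides does the saddle point lie? Computed progress says that the two forming bonds have made 26% of their change in bond order on average at the transition state, and this is an early transition state.

What does it cost to bring each molecule into the shape it has there? For the energies, the level is ωB97M-V/def2-TZVP//B3LYP-D3(BJ)/def2-SVP in the gas phase and the energies are given in electronic energy, unless something else is named; a barrier is counted from the separated molecules. Splitting the climb into its parts shows that the electronic distortion energy of partner B at B3LYP-D3(BJ)/def2-SVP in the gas phase, 6.2 kcal/mol, is smaller than that of partner A, 17.4 kcal/mol. Against that cost stands an electronic interaction energy of -15.3 kcal/mol between the two distorted partners at the transition state at B3LYP-D3(BJ)/def2-SVP in the gas phase.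

Which way do the frontier orbitals pair up? Between the two possible pairings, the gap from the HOMO of partner B to the LUMO of partner A at B3LYP-D3(BJ)/def2-SVP, 5.5 eV, is larger than the gap from the HOMO of partner A to the LUMO of partner B at B3LYP-D3(BJ)/def2-SVP, 5.0 eV.

How high is the climb? The calculation finds a 14.1 kcal/mol barrier in electronic energy above the separated molecules at ωB97M-V/def2-TZVP//B3LYP-D3(BJ)/def2-SVP in the gas phase.

And where does the step end? Beyond the saddle point comes the bicyclic product `C=CC1=NO[C@]2(Br)C(=O)CC[C@H]12`, with a reaction energy of -44.9 kcal/mol in electronic energy between the separate, relaxed molecules of the two sides at ωB97M-V/def2-TZVP//B3LYP-D3(BJ)/def2-SVP in the gas phase.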